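`N#C[C:6]1=[CH:4]C[CH:8]=[CH:3]1.C[CH:9]=[O:2]>>C[C@@H:9]1[C@@H:4]2C[C@@H:8]([CH:3]=[C:6]2C#N)[O:2]1`

`N#C[C:6]1=[CH:4]C[CH:8]=[CH:3]1.FC(F)(F)[CH:9]=[O:2]>>N#C[C:6]1=[CH:3][C@H:8]2C[C@@H:4]1[C@H:9](C(F)(F)F)[O:2]2`

The two reactions drawn here belong to one class: read from left to right, each is a hetero-Diels-Alder reaction of a diene with a heterodienophile.

The single change between the two structures is the group on C9 of the aldehyde: a methyl group in the methyl member, a trifluoromethyl group in the trifluoromethyl member. Everything else in the two drawings is common to the pair. The diene is a cyclopentadiene with a cyano group on C6; its four conjugated carbons run C4, C6, C3, C8, and a methylene carbon links C4 and C8 to close the five-membered ring. The heterodienophile is the carbon-oxygen double bond C9-O2, that of acetaldehyde in the methyl member and that of trifluoroacetaldehyde in the trifluoromethyl member. In both reactions two bonds form, C4-C9 and C8-O2. No bond breaks outright: C9-O2, C4-C6 and C3-C8 each drop to a single bond, and C6-C3 rises to a double bond. The changed group therefore stands directly on an atom that gains a bond, whereas C6, with the cyano group, gains none. Each product is a bridged bicycle: a six-membered ring of O2, C9, C4, C6, C3 and C8, spanned between C4 and C8 by the methylene carbon.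

Which barrier is the lower is said only for gaps over 1.0 kcal/mol; the two barriers have the same kind of zero: the separated molecules; the energies at both levels rest on the geometries optimised at B3LYP-D3(BJ)/def2-SVP; the numbers compared are electronic energies in the gas phase.

For the methyl member the barrier at B3LYP-D3(BJ)/def2-SVP is 19.8 kcal/mol, for the trifluoromethyl member it is 9.9 kcal/mol, a gap of 9.9 kcal/mol with the trifluoromethyl member as the lower.

At ωB97M-V/def2-TZVP the calculation gives 23.8 kcal/mol for the methyl member and 15.5 kcal/mol for the trifluoromethyl member, a gap of 8.3 kcal/mol with the trifluoromethyl member as the lower.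

Going from B3LYP-D3(BJ)/def2-SVP to ωB97M-V/def2-TZVP, the barrier of the methyl member moves by +4.0 kcal/mol, that of the trifluoromethyl member by +5.6 kcal/mol; the gap, the trifluoromethyl member's barrier less the methyl member's, goes from -9.9 kcal/mol to -8.3 kcal/mol: a move of 1.6 kcal/mol.

Across 509 counted pairs of 516 reactions in this class, the median size of a barrier's move is 5.1 kcal/mol, that of a gap's move 0.5 kcal/mol; 0.9 kcal/mol or less is the move of eight gaps in ten; where the gap is called at B3LYP-D3(BJ)/def2-SVP, in 357 pairs, the order holds at ωB97M-V/def2-TZVP in 331, turns in 1 and is too close to call in 25; this pair is one of those counted.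

With a further pair of the class in view, the gap at ωB97M-V/def2-TZVP is estimated as the gap at B3LYP-D3(BJ)/def2-SVP, plus or minus 0.9 kcal/mol in eight cases of ten; the barriers themselves move at least twice as far: 5.1 kcal/mol in the median against 0.5 kcal/mol; none of these numbers says how accurate either level is.

Here the gap moves by 1.6 kcal/mol, which is beyond the allowance of 0.9 kcal/mol; the trifluoromethyl member has the lower barrier at B3LYP-D3(BJ)/def2-SVP and at ωB97M-V/def2-TZVP alike: the order holds.

How often such an estimate holds was counted on some computed cases of the class; for further cases it may hold less often.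

Each member's transition state is the exo one; the endo paths are not compared here.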